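`N#CC[N:2]=[N+:6]=[N-:4].CCO[C:1](C)=[CH2:9]`

One saddle point, several quoted numbers: which of them is the barrier of this step?

Start with the ring of atoms in which the bonds change. The reacting atoms form a ring of five atoms: N2, N6 and N4 of the azide `N#CC[N:2]=[N+:6]=[N-:4]`, then C1 and C9 of the alkene `[CH2:9]=[C:1](C)OCC`. N2 carries the cyanomethyl group, C1 carries the ethoxy and methyl groups, and C9 is the methylene end. Two bonds form, N2-C9 and N4-C1. N2-N6 drops to a single bond, and so does C9-C1. The ring closes in `CCO[C@]1(C)CN(CC#N)N=N1`.

The step drawn here, read from left to right, is a 1,3-dipolar cycloaddition of an azide to an alkene.

How high does this saddle point stand above the two separate molecules? And what becomes of that height as we move from one kind of energy to the next? Let us take those questions in order, beginning from the bare electronic energy.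

For a start, energies are given in electronic energy at ωB97M-V/def2-TZVP//B3LYP-D3(BJ)/def2-SVP in the gas phase, unless something else is named, and a barrier is counted from the separated molecules. The calculation assigns this step a 23.3 kcal/mol barrier in electronic energy above the separated molecules at ωB97M-V/def2-TZVP//B3LYP-D3(BJ)/def2-SVP in the gas phase.

Zero-point energy is the next kind to consider. Going from electronic energy to electronic energy with zero-point energy at B3LYP-D3(BJ)/def2-SVP in the gas phase moves the barrier, counted from the separated molecules, by 0.8 kcal/mol, which counts as about the same. On this footing the step has a 24.2 kcal/mol barrier in electronic energy with zero-point energy above the separated molecules at ωB97M-V/def2-TZVP//B3LYP-D3(BJ)/def2-SVP in the gas phase.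

What about enthalpy? Going from electronic energy to enthalpy at B3LYP-D3(BJ)/def2-SVP in the gas phase moves the barrier, counted from the separated molecules, by 0.3 kcal/mol, which counts as about the same. The computed value for the step is a 23.7 kcal/mol barrier in enthalpy above the separated molecules at ωB97M-V/def2-TZVP//B3LYP-D3(BJ)/def2-SVP in the gas phase.

Now comes free energy, where the picture changes. Going from electronic energy to free energy (harmonic, 1 atm) at B3LYP-D3(BJ)/def2-SVP in the gas phase raises the barrier, counted from the separated molecules, by 13.8 kcal/mol. The step now shows a 37.1 kcal/mol barrier in free energy (harmonic, 1 atm) above the separated molecules at ωB97M-V/def2-TZVP//B3LYP-D3(BJ)/def2-SVP in the gas phase.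

The low modes can be treated in another way. The treatment after Grimme gives each vibration an entropy between that of a harmonic oscillator and that of a free rotor, the softer the vibration the closer to the rotor, while zero-point energy and enthalpy stay harmonic. With this treatment, going from electronic energy to free energy (low modes after Grimme, 1 atm) at B3LYP-D3(BJ)/def2-SVP in the gas phase raises the barrier, counted from the separated molecules, by 14.5 kcal/mol. The step then has a 37.8 kcal/mol barrier in free energy (low modes after Grimme, 1 atm) above the separated molecules at ωB97M-V/def2-TZVP//B3LYP-D3(BJ)/def2-SVP in the gas phase.

The standard state comes at the end of the line. Changing it gives the step a 35.2 kcal/mol barrier in free energy (harmonic, 1 M) above the separated molecules at ωB97M-V/def2-TZVP//B3LYP-D3(BJ)/def2-SVP in the gas phase. With the low modes treated after Grimme, the same saddle point has a 35.9 kcal/mol barrier in free energy (low modes after Grimme, 1 M) above the separated molecules at ωB97M-V/def2-TZVP//B3LYP-D3(BJ)/def2-SVP in the gas phase.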